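I start with the drawing. `C[C:9]#[N+:4][S-:1]` carries a methyl group on C9. C9 is triply bonded to N4, and N4 holds S1 at the end of the chain. N4 has the formal plus charge and S1 the formal minus. `[CH2:2]=[CH2:3]` has two methylene ends, C2 and C3, with hydrogens on each and no other group.

The whole step is `C[C:9]#[N+:4][S-:1].[CH2:2]=[CH2:3]>>C[C:9]1=[N:4][S:1][CH2:3][CH2:2]1`. The outer atoms of the three-atom chain, C9 and S1, take up the two methylene ends. C9-C2 forms and S1-C3 forms. C2-C3 drops to a single bond. C9-N4 is drawn triple in the reactant and double in the product. I count the ring of `C[C:9]1=[N:4][S:1][CH2:3][CH2:2]1`: C9, N4, S1, C3, C2, so five atoms.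

Now the geometry. The saddle point and the minima on both sides were optimised at B3LYP-D3(BJ)/def2-SVP in the gas phase. Every other level is a single point on those geometries. I have four questions. How high is the barrier at the geometry's own level? What does each other level give for it? What does each level give for the reaction energy? How far does each barrier lie from the geometry's own value?

I need an energy now. The level is B3LYP-D3(BJ)/def2-SVP in the gas phase and the energies are given in electronic energy, unless something else is named; a barrier is counted from the separated molecules. The calculation gives a barrier of 4.2 kcal/mol in electronic energy above the separated molecules at B3LYP-D3(BJ)/def2-SVP in the gas phase. On the same geometries I change the basis set and write down a barrier of 4.2 kcal/mol in electronic energy above the separated molecules at B3LYP-D3(BJ)/6-31G(d)//B3LYP-D3(BJ)/def2-SVP in the gas phase. Another basis set brings a barrier of 6.1 kcal/mol in electronic energy above the separated molecules at B3LYP-D3(BJ)/def2-TZVP//B3LYP-D3(BJ)/def2-SVP in the gas phase. Three further levels remain. The first of them yields a barrier of 4.7 kcal/mol in electronic energy above the separated molecules at PBE0-D3(BJ)/def2-TZVP//B3LYP-D3(BJ)/def2-SVP in the gas phase. Next I write down a barrier of 9.3 kcal/mol in electronic energy above the separated molecules at M06-2X/def2-TZVP//B3LYP-D3(BJ)/def2-SVP in the gas phase. The third comes out as a barrier of 9.1 kcal/mol in electronic energy above the separated molecules at ωB97X-D/6-311+G(d,p)//B3LYP-D3(BJ)/def2-SVP in the gas phase.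

Now the product side of the step, in the same order of levels. I begin with a reaction energy in electronic energy between the separate, relaxed molecules of the two sides at B3LYP-D3(BJ)/def2-SVP in the gas phase that comes to -45.0 kcal/mol. The next basis set has a reaction energy in electronic energy between the separate, relaxed molecules of the two sides at B3LYP-D3(BJ)/6-31G(d)//B3LYP-D3(BJ)/def2-SVP in the gas phase that comes to -46.7 kcal/mol. After it I note a reaction energy in electronic energy between the separate, relaxed molecules of the two sides at B3LYP-D3(BJ)/def2-TZVP//B3LYP-D3(BJ)/def2-SVP in the gas phase that comes to -42.5 kcal/mol. Then I have a reaction energy in electronic energy between the separate, relaxed molecules of the two sides at PBE0-D3(BJ)/def2-TZVP//B3LYP-D3(BJ)/def2-SVP in the gas phase that comes to -53.5 kcal/mol. Next stands a reaction energy in electronic energy between the separate, relaxed molecules of the two sides at M06-2X/def2-TZVP//B3LYP-D3(BJ)/def2-SVP in the gas phase that comes to -46.5 kcal/mol. The third of the further levels has a reaction energy in electronic energy between the separate, relaxed molecules of the two sides at ωB97X-D/6-311+G(d,p)//B3LYP-D3(BJ)/def2-SVP in the gas phase that comes to -49.1 kcal/mol.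

Back to the barrier, and to the distance of each level from the geometry's own. Set against B3LYP-D3(BJ)/def2-SVP, B3LYP-D3(BJ)/6-31G(d)//B3LYP-D3(BJ)/def2-SVP moves the barrier, counted from the separated molecules, by 0.1 kcal/mol, which counts as about the same, both in electronic energy in the gas phase. With the next basis set, set against B3LYP-D3(BJ)/def2-SVP, B3LYP-D3(BJ)/def2-TZVP//B3LYP-D3(BJ)/def2-SVP raises the barrier, counted from the separated molecules, by 1.9 kcal/mol, both in electronic energy in the gas phase. Now the three further levels. First, set against B3LYP-D3(BJ)/def2-SVP, PBE0-D3(BJ)/def2-TZVP//B3LYP-D3(BJ)/def2-SVP moves the barrier, counted from the separated molecules, by 0.5 kcal/mol, which counts as about the same, both in electronic energy in the gas phase. Next, set against B3LYP-D3(BJ)/def2-SVP, M06-2X/def2-TZVP//B3LYP-D3(BJ)/def2-SVP raises the barrier, counted from the separated molecules, by 5.2 kcal/mol, both in electronic energy in the gas phase. And to finish, set against B3LYP-D3(BJ)/def2-SVP, ωB97X-D/6-311+G(d,p)//B3LYP-D3(BJ)/def2-SVP raises the barrier, counted from the separated molecules, by 4.9 kcal/mol, both in electronic energy in the gas phase.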